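`C[C:6](C#N)=[N+:3]=[N-:4].Cl[C:5]#[CH:1]`

Start with the bonds, class. C6-C5 forms and N4-C1 forms; those are the two new bonds, and nothing is marked as breaking. You have two molecules: `C[C:6](C#N)=[N+:3]=[N-:4]`, where C6 carries a methyl group and a cyano group and is joined to N3, which is joined to the terminal N4; and `Cl[C:5]#[CH:1]`, where C5 carries the chlorine and C1 carries the hydrogen. Join C6 to C5 and N4 to C1 and you get `C[C@:6]1(C#N)[N:3]=[N:4][CH:1]=[C:5]1Cl`. What else changes in the drawing? C6-N3 drops to a single bond, and the triple bond C5-C1 becomes a double bond in the product. At the saddle point the reacting atoms form a ring of five atoms.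

Where were the structures found? The saddle point and the minima on both sides were optimised at B3LYP-D3(BJ)/def2-SVP, and every other level you meet today is a single point on those structures. Here is our convention: barriers are counted from the separated molecules; unless something else is named they are given in electronic energy, in the gas phase, at B3LYP-D3(BJ)/def2-SVP.

How high is the barrier, then, and what does each level make of it? Let the full list speak: with the saddle point and the minima on both sides kept as optimised at B3LYP-D3(BJ)/def2-SVP, the barrier in electronic energy above the separated molecules in the gas phase comes to 13.0 kcal/mol at B3LYP-D3(BJ)/def2-SVP, 18.6 kcal/mol at B3LYP/6-31G(d), 15.5 kcal/mol at B3LYP-D3(BJ)/def2-TZVP, 15.1 kcal/mol at M06-2X/6-31G(d), 12.8 kcal/mol at PBE0-D3(BJ)/def2-SVP and 17.3 kcal/mol at ωB97X-D/6-311+G(d,p).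

And the reaction energy? For the geometry's own level the computation yields a reaction energy in electronic energy between the separate, relaxed molecules of the two sides at B3LYP-D3(BJ)/def2-SVP in the gas phase that comes to -52.4 kcal/mol. Without the dispersion term and in the other small basis you find a reaction energy in electronic energy between the separate, relaxed molecules of the two sides at B3LYP/6-31G(d)//B3LYP-D3(BJ)/def2-SVP in the gas phase that comes to -50.5 kcal/mol. In the triple-zeta basis you get a reaction energy in electronic energy between the separate, relaxed molecules of the two sides at B3LYP-D3(BJ)/def2-TZVP//B3LYP-D3(BJ)/def2-SVP in the gas phase that comes to -48.2 kcal/mol.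

Now the shifts of the barrier against the geometry's own level, in the same order of levels. To begin, going from B3LYP-D3(BJ)/def2-SVP to B3LYP/6-31G(d)//B3LYP-D3(BJ)/def2-SVP, in electronic energy in the gas phase, raises the barrier, counted from the separated molecules, by 5.6 kcal/mol. Next, going from B3LYP-D3(BJ)/def2-SVP to B3LYP-D3(BJ)/def2-TZVP//B3LYP-D3(BJ)/def2-SVP, in electronic energy in the gas phase, raises the barrier, counted from the separated molecules, by 2.5 kcal/mol. What about the third name in the list? Here going from B3LYP-D3(BJ)/def2-SVP to M06-2X/6-31G(d)//B3LYP-D3(BJ)/def2-SVP, in electronic energy in the gas phase, raises the barrier, counted from the separated molecules, by 2.2 kcal/mol. Then going from B3LYP-D3(BJ)/def2-SVP to PBE0-D3(BJ)/def2-SVP//B3LYP-D3(BJ)/def2-SVP, in electronic energy in the gas phase, moves the barrier, counted from the separated molecules, by 0.2 kcal/mol, which counts as about the same. To close the list, going from B3LYP-D3(BJ)/def2-SVP to ωB97X-D/6-311+G(d,p)//B3LYP-D3(BJ)/def2-SVP, in electronic energy in the gas phase, raises the barrier, counted from the separated molecules, by 4.3 kcal/mol.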